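`Cc1ccc([N:1]=[N+:8]=[N-:2])cc1.C/[CH:7]=[CH:9]/C=O>>Cc1ccc([N:1]2[N:8]=[N:2][C@@H:7](C)[C@@H:9]2C=O)cc1`

`C[Si](C)(C)[N:1]=[N+:8]=[N-:2].C/[CH:7]=[CH:9]/C=O>>C[Si](C)(C)[N:1]1[N:8]=[N:2][C@@H:7](C)[C@@H:9]1C=O`

The two reactions shown share their class: either one, taken from left to right as drawn, is a 1,3-dipolar cycloaddition of an azide to an alkene.

One group is exchanged between the two structures: the substituent on N1, which is a 4-methylphenyl group in the 4-methylphenyl member and a trimethylsilyl group in the trimethylsilyl member. In the 4-methylphenyl member, N1 is bonded to a carbon atom of the benzene ring, and the ring's methyl group stands at the position opposite that carbon. In the trimethylsilyl member, N1 is bonded to the silicon atom, which carries three methyl groups. In both members and on both sides of the reaction, the group thus stands directly on an atom whose bonds change.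

The left-hand side of each reaction holds two molecules. One is the azide, a chain of N1, N8 and N2, drawn with a positive formal charge on N8 and a negative one on N2. The other is the alkene, whose double bond joins C7, bearing a methyl group, to C9, bearing an aldehyde group. The right-hand side holds one uncharged molecule with a five-membered ring of N1, N8, N2, C7 and C9. Two bonds are new there: N1-C9 and N2-C7. No pair of atoms bonded on the left-hand side comes apart. N1-N8 drops to a single bond, and C9-C7 drops to a single bond.

The four numbers rest on the structures optimised at B3LYP-D3(BJ)/def2-SVP; only the level changes; the reaction energies stay electronic and in the gas phase; lower means further towards the negative; at 1.0 kcal/mol or less apart, two reaction energies are too close to call; either member's reaction energy is a difference between the separate, relaxed molecules of the two sides: right-hand side less left-hand side.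

At B3LYP-D3(BJ)/def2-SVP, -22.9 kcal/mol is computed as the reaction energy of the 4-methylphenyl member, -17.2 kcal/mol as that of the trimethylsilyl member; the difference comes to 5.7 kcal/mol, and the lower value belongs to the 4-methylphenyl member.

The reaction energies at ωB97M-V/def2-TZVP are -26.8 kcal/mol (the 4-methylphenyl member) and -20.7 kcal/mol (the trimethylsilyl member); the difference comes to 6.1 kcal/mol, and the lower value belongs to the 4-methylphenyl member.

On paper, the trimethylsilyl member's reaction forwards and the 4-methylphenyl member's backwards add up to an exchange, whose energy is the trimethylsilyl member's reaction energy less the 4-methylphenyl member's.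

On going from B3LYP-D3(BJ)/def2-SVP to ωB97M-V/def2-TZVP the reaction energy of the 4-methylphenyl member shifts by -3.9 kcal/mol, the one of the trimethylsilyl member by -3.5 kcal/mol; that takes the difference from +5.7 kcal/mol to +6.1 kcal/mol: a change of 0.4 kcal/mol.

Within the class (490 counted pairs from 505 reactions), a reaction energy shifts by 2.9 kcal/mol in the median, a difference by 0.4 kcal/mol (sizes only); eight in ten differences change by 0.9 kcal/mol at most; ranking is possible at B3LYP-D3(BJ)/def2-SVP for 350 pairs: at ωB97M-V/def2-TZVP the ranking comes out the same in 297, opposite in 3, too close to call in 50; that count includes this pair.

For one more pair from the class, the difference at B3LYP-D3(BJ)/def2-SVP is kept as the estimate at ωB97M-V/def2-TZVP, with 0.9 kcal/mol either way covering eight cases out of ten; the ranking is kept in 297 of 350 ranked pairs; one reaction energy alone shifts by 2.9 kcal/mol in the median, at least double the 0.4 kcal/mol of a difference; the accuracy of either level is not what these counts test.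

Carried over unchanged, this pair's difference would be off by 0.4 kcal/mol, within the 0.9 kcal/mol allowed; at B3LYP-D3(BJ)/def2-SVP as at ωB97M-V/def2-TZVP, the lower reaction energy belongs to the 4-methylphenyl member.

How often such an estimate holds was counted on some computed cases of the class; for further cases it may hold less often.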